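On seeing `COC(OC)[C@H:7]([CH2:6][CH:1]=[CH2:8])[CH:4]=[CH2:9]` and its product `COC(OC)/[CH:7]=[CH:4]\[CH2:9][CH2:8][CH:1]=[CH2:6]`, the forecaster thought of a sigmatropic shift of a diene that would pass through one cyclic saddle point and no intermediate. The drawn structures support the bookkeeping. The single bond C6-C7 breaks, and a new bond C8-C9 forms between the two terminal methylene carbons. C1-C6 rises to a double bond and C7-C4 rises to a double bond. C8-C1 drops to a single bond and C4-C9 drops to a single bond. The dimethoxymethyl group stands on C7, an atom of the breaking bond, and it stays there in the product.

The path in question has a boat shape, with the six reacting atoms in one ring. The forecaster reasoned that the two allyl parts would be eclipsed in a boat, and that the two middle carbons would repel each other. It reasoned that overlap should therefore be poorer than in a chair, so the barrier was expected to lie above that of the chair alternative. The forecaster judged that the saturated acetal carbon could not conjugate with the developing allyl fragment. Its effect on C7 was expected to be a weak inductive one, and the forecaster assumed that the size of the group would cancel whatever lowering it might bring. For the geometry the forecaster pictured a saddle point in which both partial bonds would change almost evenly. The breaking bond was expected to be the longer of the two, since the forecaster thought the substituent on C7 would help the cleavage along. With both bonds pictured as midway in their change, the forecaster concluded that the transition state would be central.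

The optimised saddle point comes next, bond by bond, beginning with its vibrational signature. It carries a single imaginary frequency of 477i cm-1, and the path has a single stage. Between the two methylene ends the calculation finds a C8-C9 distance of 2.25 Å at the transition state, against a C8-C9 distance of 1.55 Å at the product end of the path. The blind forecast of 2.05 Å for C8-C9 at the transition state came out 0.20 Å too short. The bond that opens has a C6-C7 distance of 1.55 Å at the reactant end of the path, and the saddle point shows a C6-C7 distance of 2.25 Å at the transition state. On this second distance, the forecast of 2.15 Å for C6-C7 came out 0.10 Å too short, which counts as a hit.

Distances alone do not say how the electrons are shared around the ring. For what comes now, charges are IAO charges and bond orders are Wiberg bond orders in the IAO basis, at B3LYP-D3(BJ)/def2-SVP. The two partial bonds appear as C8-C9 with a bond order of 0.38 at the transition state and C6-C7 with a bond order of 0.37. The four bonds of the allyl parts can be read in pairs: C1-C6 with a bond order of 1.48 and C7-C4 with a bond order of 1.45, then C8-C1 with a bond order of 1.48 and C4-C9 with a bond order of 1.48. Expressed as progress, C8-C9 has made 39% of its change in bond order, whereas C6-C7 has made 62% of its change in bond order. In the calculation, the two forming and breaking bonds have made 50% of their change in bond order on average. As to where the saddle point lies along the path, the blind forecast that the transition state would be central holds: the transition state is central.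

The charges on the substituted carbon were also examined. C7 carries -0.12 e on C7 at the reactant end of the path and -0.15 e on C7 at the transition state.

The energies remain, and a convention is needed for them: barriers are counted from the minimum at the reactant end of the path; unless something else is named they are given in enthalpy, in the gas phase, at PBE0-D3(BJ)/def2-TZVP//B3LYP-D3(BJ)/def2-SVP. The two ends of the path are separated by a -0.3 kcal/mol reaction energy in enthalpy between the minima at the two ends of the path at PBE0-D3(BJ)/def2-TZVP//B3LYP-D3(BJ)/def2-SVP in the gas phase. The choice of medium was tested with continuum models, and going from the gas phase to the SMD (solvation model based on density) continuum model of acetonitrile at B3LYP-D3(BJ)/def2-SVP, in electronic energy, moves the barrier, counted from the reactant at its lowest located minimum, by 0.9 kcal/mol, which counts as about the same. The choice of functional matters for the height of the saddle point. One of the range-separated functionals yields a 45.8 kcal/mol barrier in enthalpy above the minimum at the reactant end of the path at ωB97M-V/def2-TZVP//B3LYP-D3(BJ)/def2-SVP in the gas phase. The level used for the geometries itself yields a 39.0 kcal/mol barrier in enthalpy above the minimum at the reactant end of the path at B3LYP-D3(BJ)/def2-SVP in the gas phase. The reference value of this discussion is a 40.2 kcal/mol barrier in enthalpy above the minimum at the reactant end of the path at PBE0-D3(BJ)/def2-TZVP//B3LYP-D3(BJ)/def2-SVP in the gas phase. The blind forecast of 40.0 kcal/mol for the barrier in enthalpy above the minimum at the reactant end of the path at PBE0-D3(BJ)/def2-TZVP//B3LYP-D3(BJ)/def2-SVP in the gas phase came out 0.2 kcal/mol too low, which counts as a hit.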